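I start with what is drawn. One azide, `CC(C)(C)[N:4]=[N+:6]=[N-:1]`, has a tert-butyl group on N4, and the other, `[N-:1]=[N+:6]=[N:4]Cc1ccccc1`, has a benzyl group on N4. The tert-butyl group branches at the carbon bonded to N4. The benzyl group places a methylene carbon between N4 and its ring. The alkene `[CH2:5]=[CH:3]COC` is the same partner in both reactions: C3 bears the methoxymethyl arm, and C5 is the bare methylene end. N1 is the terminal nitrogen of each azide, and N6 stands between N1 and N4. Now the product `COC[C@@H:3]1[CH2:5][N:4](C(C)(C)C)[N:6]=[N:1]1`: N4-C5 forms, N1-C3 forms, and a ring of five atoms closes. I commit to that reading. The one change in the pair stands directly on a reacting atom.

The forecaster expected the three methyls of the tert-butyl group to come into close contact with C5 as N4-C5 forms. It reasoned that the benzyl group would hold its ring one carbon further out and could rotate that ring away from the alkene. The forecaster judged that any electronic effect of the two groups would be too small to outweigh that contact. It concluded that the benzyl member would have the lower barrier, with the contact at N4-C5 as the main source of the gap. The forecaster guessed a size for that gap as well.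

Unless something else is named, an energy here is an electronic energy at ωB97M-V/def2-TZVP on geometries from B3LYP-D3(BJ)/def2-SVP in the gas phase, and a barrier is counted from the separated molecules. Take the direction: the blind forecast that the benzyl member would have the lower barrier holds: the barrier in electronic energy above the separated molecules at ωB97M-V/def2-TZVP//B3LYP-D3(BJ)/def2-SVP in the gas phase for the tert-butyl member, 19.8 kcal/mol, is higher than that for the benzyl member, 17.9 kcal/mol. The blind forecast of 2.0 kcal/mol for the gap by which the benzyl member would lie below the other, both barriers taken in electronic energy above the separated molecules at ωB97M-V/def2-TZVP//B3LYP-D3(BJ)/def2-SVP in the gas phase, came out 0.1 kcal/mol too large, which counts as a hit. Swapping the group on N4 leaves this difference: the barrier in electronic energy above the separated molecules at ωB97M-V/def2-TZVP//B3LYP-D3(BJ)/def2-SVP in the gas phase of the benzyl member lies 1.9 kcal/mol below that of the tert-butyl member.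

Now I go to the transition state of each member. The varied group stands on N4. The next bond to ask about is N4-C5. The bond at the other end of the azide is N1-C3. I take the two lengths side by side within each member. N4-C5 at the transition state of the tert-butyl member, 2.15 Å, and N1-C3, 2.15 Å, are about the same, and N4-C5 at the transition state of the benzyl member, 2.14 Å, and N1-C3, 2.16 Å, are about the same.

I want bond orders next. The bond orders are of Wiberg's kind, in the IAO basis, at B3LYP-D3(BJ)/def2-SVP. Within the tert-butyl member, N1-C3 and N4-C5 are about equally far along at the transition state of the tert-butyl member. Across the pair, the two members are about the same in the N4-C5 distance, the N1-C3 distance, the share of its change in bond order that N4-C5 has made and the share of its change in bond order that N1-C3 has made, all at the transition state.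

Where on the path does this point sit? The transition state is early in both members.

Then I follow the step to its end in the closed ring. The reaction energy in electronic energy between the separate, relaxed molecules of the two sides at ωB97M-V/def2-TZVP//B3LYP-D3(BJ)/def2-SVP in the gas phase for the benzyl member, -34.2 kcal/mol, is lower than that for the tert-butyl member, -30.0 kcal/mol.

I finish with the two barriers once more: the barrier in electronic energy above the separated molecules at B3LYP-D3(BJ)/def2-SVP in the gas phase for the benzyl member, 10.1 kcal/mol, is lower than that for the tert-butyl member, 14.3 kcal/mol.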